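The question is which bonds change in `[CH:1]#[N+:2][CH2-:9].CO/[CH:5]=[CH:7]/C>>CO[C@H:5]1[CH:1]=[N:2][CH2:9][C@@H:7]1C`, what sits at the reacting atoms, and how far the barrier of this step is corrected.

In `[CH:1]#[N+:2][CH2-:9]` three atoms make a chain: C1 carries one hydrogen and a triple bond to N2, N2 carries the formal positive charge and no further group, and C9 is a methylene end with the formal negative charge. In `CO/[CH:5]=[CH:7]/C` the reacting atoms are the two carbons of the double bond: C5 carries one hydrogen and a methoxy group, bound through its oxygen, and C7 carries one hydrogen and a methyl group. The methoxy and methyl groups stand trans across that double bond as drawn. As drawn, from left to right, this step is a 1,3-dipolar cycloaddition of a nitrile ylide to an alkene.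

The nitrile ylide `[CH:1]#[N+:2][CH2-:9]` reacts at its two end atoms, C1 and C9, with N2 between them; the alkene `C/[CH:7]=[CH:5]/OC` reacts at C5 and C7. The labels say which end meets which: C1 meets C5, the carbon with the methoxy group, and C9 meets C7, the carbon with the methyl group. Two bonds form in this step, C1-C5 and C9-C7, and no bond breaks as drawn. C5-C7 drops to a single bond.

The product `CO[C@H:5]1[CH:1]=[N:2][CH2:9][C@@H:7]1C` holds a ring of five atoms, four carbons and one nitrogen. What is new in it: C1 has a double bond to N2 and a single bond to C5, N2 and C9 have lost their formal charges, and C9 is now a ring methylene bound to C7. C5 and C7 are now stereocentres, each drawn with a defined configuration.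

In this class two molecules meet at the saddle point; level, geometries and harmonic frequencies: B3LYP-D3(BJ)/def2-SVP; ideal gases, 298.15 K, 1 atm each; barriers count from the separated molecules. From electronic to Gibbs free energy a barrier adds three changes: zero-point energy, thermal enthalpy, and entropy times minus the temperature. In electronic energy 10.2 kcal/mol, in free energy 22.8 kcal/mol: this reaction's correction comes to +12.6 kcal/mol. The entropy term alone comes to +12.0 kcal/mol: at the saddle point two molecules move as one unit, and free motion has turned into vibration. Over 104 counted reactions of the class: a median of +13.2 kcal/mol, +12.6 kcal/mol to +13.8 kcal/mol for four in five; here it lies at the lower end of that range. A margin of 0.6 kcal/mol around the electronic barrier plus 13.2 kcal/mol took in at least four in five of these reactions: keep it for a further reaction. 10.2 kcal/mol plus 13.2 kcal/mol makes 23.4 kcal/mol; computed: 22.8 kcal/mol; the gap, 0.6 kcal/mol, lies inside the margin.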